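Which bonds change in the step `N#CCC/[C:5]([CH2:8]CC#N)=[O+:2]/[O-:6]>>N#CCC/[C:5](=[CH:8]/CC#N)[O:2][OH:6]`, and where does its barrier stand within its class? H8-O6 has to be made and H8-C8 has to be broken. As drawn, from left to right, this step is a 1,4-shift of a hydrogen from the syn alkyl group of a carbonyl oxide to its end oxygen. The reactant, `N#CCC[C:5]([CH2:8]CC#N)=[O+:2][O-:6]`, is a carbonyl oxide: C5 is doubly bonded to O2, O2 carries a formal positive charge, and O6, singly bonded to O2, carries a formal negative charge. C5 bears two carbon chains, each made of two methylene groups and ending in a cyano group. C8 is the methylene carbon of one chain that is bonded to C5; it holds H8, another hydrogen and a further methylene group with its cyano group. The product, `N#CC/[CH:8]=[C:5](/CCC#N)[O:2][OH:6]`, is an alkenyl hydroperoxide. H8 passes from C8 to O6, which becomes a hydroxyl oxygen bonded to O2. C8-C5 rises to a double bond, and C5-O2 drops to a single bond. The product as drawn carries no formal charge on O2 or O6. One level serves throughout, B3LYP-D3(BJ)/def2-SVP, and the energies are electronic; no structure was relaxed in a solvent model: each such model acts on the gas-phase geometries as they are; a barrier is counted from the reactant at its lowest located minimum. This step's barrier stands at 18.8 kcal/mol in the gas phase and at 19.6 kcal/mol in a conductor-like polarizable continuum model of toluene; that makes a shift of +0.8 kcal/mol. Looking at all 62 counted steps of this class, the shift of the barrier has +1.0 kcal/mol as its median and +0.5 kcal/mol to +1.6 kcal/mol as the span of eight in ten; this step belongs to those counted and lies within that span. As for a further step of this class, add 1.0 kcal/mol to its barrier in the gas phase to estimate the one in the conductor-like model of toluene; the margin on that is 0.6 kcal/mol, the farthest that the span runs from its median; the margin is as wide as the shift scatters in the class and says nothing of a model's accuracy; more than half of the median shift is margin here (0.6 kcal/mol of 1.0 kcal/mol): the direction carries to a further step, the size much less so. On the present step 18.8 kcal/mol plus 1.0 kcal/mol comes out at 19.8 kcal/mol, while the conductor-like model of toluene gives 19.6 kcal/mol; the gap, 0.2 kcal/mol, lies inside the margin; without the 1.0 kcal/mol of the rule the gap is 0.8 kcal/mol.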